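A forecaster of this step could see the structures, the bonds that change, the level, the medium and what was asked. It could see no number of the calculation. The drawing gives this reaction: `Clc1ccc([CH:1]=[N+:7]=[N-:5])cc1.c1coc([C:3]#[CH:4])c1>>Clc1ccc([C@@H:1]2[N:7]=[N:5][C:3](c3ccco3)=[CH:4]2)cc1`.

As drawn, from left to right, this step is a 1,3-dipolar cycloaddition of a diazo compound to an alkyne.

Partner A is `[N-:5]=[N+:7]=[CH:1]c1ccc(Cl)cc1`, which bears C1, N5 and N7, and partner B is `[CH:4]#[C:3]c1ccco1`, which bears C3 and C4. C1 carries a hydrogen and the chlorophenyl group, and it is joined through N7 to the terminal nitrogen N5. In partner B, C3 carries the furan ring and C4 carries a hydrogen. Two bonds form, C1-C4 and N5-C3, and the product has a ring of five atoms: C1, N7, N5, C3 and C4. C1-N7 is drawn double in partner A and single in the product, and C4-C3 is drawn triple in partner B and double in the product.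

What length should each new bond have at the transition state? The forecaster reasoned that the chlorophenyl group on C1 would make the carbon end of the dipole the main frontier site. It expected the furan ring on C3 to polarize the alkyne and to leave C4 the more electrophilic and more open end. C1-C4 should therefore be the more advanced bond. N5-C3 should trail it, because the nitrogen end would be the weaker nucleophile and C3 would carry the furan ring. The forecaster guessed one length for each new bond, with N5-C3 considerably longer than C1-C4.

What should the transition state look like? The forecaster reasoned that turning a pi bond and a weak dipole into two sigma bonds would be strongly exothermic. It concluded that the transition state should lie early, with long forming bonds and a reactant-like geometry.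

How high should the barrier be? The forecaster reasoned that conjugation with the rings would stabilize both reactants and that some of it would be lost at the transition state. It expected the electronic complementarity of the partners to offset part of that cost. The forecaster guessed a value for the barrier from these two effects.

Now the calculation. The path has a single stage. At its saddle point the reacting atoms form a ring of five atoms, and the structure has a single imaginary frequency of 441i cm-1.

How long are the new bonds at that point? The optimised structure has C1-C4 at 2.20 Å at the transition state. The forecast of 2.25 Å for C1-C4 turned out 0.05 Å too long, which counts as a hit. At the other end of the ring, the geometry has N5-C3 at 2.37 Å. The forecast of 2.60 Å for N5-C3 turned out 0.23 Å too long. The finished ring has C1-C4 at 1.49 Å at the product end of the path and N5-C3 at 1.44 Å. As for the motion across the saddle point, C1-C4 makes up 64% of the stretching of the two forming bonds in the imaginary mode, and N5-C3 makes up 36% of the stretching of the two forming bonds in the imaginary mode.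

Bond orders are Wiberg bond orders in the IAO basis and charges are IAO charges, at B3LYP-D3(BJ)/def2-SVP. How far has the bonding changed at the transition state? The saddle point shows C1-N7 with a bond order of 1.26 at the transition state, C4-C3 with a bond order of 2.46 and N5-N7 with a bond order of 2.31. For the new bonds, the bond order of C1-C4 at the transition state, 0.31, is larger than that of N5-C3, 0.23. In the calculation, C1-C4 stands at 31% of its change in bond order at the transition state, while N5-C3 stands at 21% of its change in bond order. The two forming bonds have made 26% of their change in bond order on average. The blind forecast that the transition state would be early holds: this is an early transition state.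

What remains is the energy. The level is ωB97M-V/def2-TZVP//B3LYP-D3(BJ)/def2-SVP in the gas phase, the energies are given in electronic energy and a barrier is counted from the separated molecules, unless something else is named. The step as a whole comes with a reaction energy of -55.6 kcal/mol in electronic energy between the separate, relaxed molecules of the two sides at ωB97M-V/def2-TZVP//B3LYP-D3(BJ)/def2-SVP in the gas phase.

Which frontier orbitals face each other across the smaller gap? Partner A has the HOMO of partner A at -5.7 eV at B3LYP-D3(BJ)/def2-SVP and the LUMO of partner A at -1.8 eV at B3LYP-D3(BJ)/def2-SVP. Partner B has the HOMO of partner B at -6.2 eV at B3LYP-D3(BJ)/def2-SVP and the LUMO of partner B at -0.9 eV at B3LYP-D3(BJ)/def2-SVP. Between the two molecules, the gap from the HOMO of partner B to the LUMO of partner A at B3LYP-D3(BJ)/def2-SVP, 4.3 eV, is smaller than the gap from the HOMO of partner A to the LUMO of partner B at B3LYP-D3(BJ)/def2-SVP, 4.8 eV.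

What does it cost the partners to reach the transition state? Each has to change shape on the way. The electronic distortion energy of partner A at B3LYP-D3(BJ)/def2-SVP in the gas phase, 15.8 kcal/mol, is larger than that of partner B, 9.9 kcal/mol. Set against the attraction of the distorted pair, the 15.8 kcal/mol of electronic energy to distort partner A, the 9.9 kcal/mol of electronic energy to distort partner B and the electronic interaction energy of -13.7 kcal/mol between them add up to the barrier of 12.0 kcal/mol in electronic energy above the separated molecules at B3LYP-D3(BJ)/def2-SVP in the gas phase.

How high is the barrier, then? For the climb itself the computed value is a 15.2 kcal/mol barrier in electronic energy above the separated molecules at ωB97M-V/def2-TZVP//B3LYP-D3(BJ)/def2-SVP in the gas phase. The blind forecast of 17.0 kcal/mol for the barrier in electronic energy above the separated molecules at ωB97M-V/def2-TZVP//B3LYP-D3(BJ)/def2-SVP in the gas phase turned out 1.8 kcal/mol too high, which counts as a hit.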